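Which bonds have to be made and which broken in `C[C:1](C)([C:9](N)=O)[CH2:4][O:8]N>>C[C:1](C)=[CH2:4].N[O:8][C:9](N)=O`? C9-O8 is the one new bond. C1-C9 breaks and C4-O8 breaks, and C1-C4 rises to a double bond. Read off the drawing, C1 carries two methyl groups, the amide carbon C9 and the methylene carbon C4, while O8 stands between C4 and an amino nitrogen. The amide carbon therefore has to leave C1 and end up on O8, and O8 has to leave C4, all in the same step. At the saddle point the reacting atoms C1, C4, O8 and C9 form a ring of four atoms.

That saddle point and the minima on both sides were optimised at B3LYP-D3(BJ)/def2-SVP. Two things need knowing before anyone quotes a barrier for this step. How high is it at the level that found these structures? And what does the number become when other levels are evaluated on the same geometries?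

The level is B3LYP-D3(BJ)/def2-SVP in the gas phase and the energies are given in electronic energy, unless something else is named; a barrier is counted from the minimum at the reactant end of the path. For the level that produced the geometries, the calculation gives a 64.7 kcal/mol barrier in electronic energy above the minimum at the reactant end of the path at B3LYP-D3(BJ)/def2-SVP in the gas phase. The step carries a reaction energy of 2.1 kcal/mol in electronic energy between the minima at the two ends of the path at B3LYP-D3(BJ)/def2-SVP in the gas phase.

What does the dispersion term contribute to the barrier? A single point on the same geometries leaves that term out. This single point comes to a 65.3 kcal/mol barrier in electronic energy above the minimum at the reactant end of the path at B3LYP/def2-SVP//B3LYP-D3(BJ)/def2-SVP in the gas phase. The step then carries a reaction energy of 0.8 kcal/mol in electronic energy between the minima at the two ends of the path at B3LYP/def2-SVP//B3LYP-D3(BJ)/def2-SVP in the gas phase. At B3LYP-D3(BJ)/def2-SVP, in electronic energy, the D3(BJ) dispersion term moves the barrier, counted from the minimum at the reactant end of the path, by 0.6 kcal/mol, which counts as about the same.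

One more single point on the same geometries remains. What barrier does it give, and what reaction energy? The calculation there reaches a 73.0 kcal/mol barrier in electronic energy above the minimum at the reactant end of the path at M06-2X/def2-TZVP//B3LYP-D3(BJ)/def2-SVP in the gas phase. For the two ends of the step it has a reaction energy of 2.6 kcal/mol in electronic energy between the minima at the two ends of the path at M06-2X/def2-TZVP//B3LYP-D3(BJ)/def2-SVP in the gas phase. Set against B3LYP-D3(BJ)/def2-SVP, M06-2X/def2-TZVP//B3LYP-D3(BJ)/def2-SVP raises the barrier, counted from the minimum at the reactant end of the path, by 8.2 kcal/mol, both in electronic energy in the gas phase.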